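`C=[C:2]=[N:3][CH:1]1C[CH:6]1C`

Look at C1-C2, C6-N3 and C1-C6 in this drawing: `C=[C:2]=[N:3][CH:1]1C[CH:6]1C>>C=[C:2]1[N:3]2[CH:1]1C[CH:6]2C`. This step is classed by the bonds that change in it: a carbon-carbon bond forms, a carbon-nitrogen bond forms, a carbon-carbon bond breaks and a carbon-nitrogen double bond becomes a single bond; the other members are steps that start from one molecule, taken from a public data set and computed anew, that share this pattern. The class takes in which changing bonds share an atom and leaves out all else in a structure; in size the members go up to 10 non-hydrogen atoms. What do you start from? The reactant is a ketenimine: a terminal methylene carbon is double-bonded to C2, and C2 is double-bonded to N3. N3 carries a cyclopropane ring through C1. That three-membered ring holds C1, C6 and a methylene carbon. C1 bears one hydrogen and the nitrogen; C6 bears one hydrogen and a methyl group. Which bonds change? C1-C6 breaks, and you lose the ring bond between the two substituted ring carbons. C1-C2 forms, C6-N3 forms, and N3-C2 drops to a single bond. At the saddle point the reacting atoms C1, C2, N3 and C6 form a ring of four atoms. What do you end with? The product is a fused bicyclic molecule. Its new three-membered ring holds C1, C2 and N3, and its new four-membered ring holds N3, C1, the methylene carbon and C6. C2 now bears an exocyclic methylene group, and N3 now bears three carbon neighbours. On geometries from B3LYP-D3(BJ)/def2-SVP throughout: electronic energies in the gas phase, with barriers from the minimum at the reactant end of the path. At B3LYP-D3(BJ)/def2-SVP this step's barrier is 68.2 kcal/mol, at ωB97M-V/def2-TZVP 65.2 kcal/mol: a move by -3.0 kcal/mol. The 101 steps of its class computed alike show -0.3 kcal/mol in the median for that change, eight of ten between -3.8 kcal/mol and +4.2 kcal/mol: this step lies inside that span. A small median move, -0.3 kcal/mol: the allowance is what to mind; the barrier at ωB97M-V/def2-TZVP of a next step computed alike is estimated by its barrier at B3LYP-D3(BJ)/def2-SVP with the class's median added, give or take 4.5 kcal/mol: eight of ten or more of the counted steps lay inside. Left as it stands, this step's 68.2 kcal/mol at B3LYP-D3(BJ)/def2-SVP lies 3.0 kcal/mol from its barrier at ωB97M-V/def2-TZVP; the sum with the median, 67.9 kcal/mol, is 2.7 kcal/mol off, within the allowance. This step belongs to the 101 steps counted.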